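Let us begin at the board with what is drawn: `N#CC[C:9]#[CH:7].C[S:4][OH:5]>>C[S@:4](/[CH:7]=[CH:9]/CC#N)=[O:5]`. On the alkyne, C7 is the terminal carbon and carries its own hydrogen, while C9 carries the methylene group that links it to the cyano group. On the other partner, S4 carries a methyl group and O5, and O5 carries H5. Now we compare the two sides. C9-H5 forms, C7-S4 forms, and O5-H5 breaks. In the product, O5 is drawn doubly bonded to S4, and a double bond joins C7 and C9. The step drawn here, read from left to right, is a syn addition of a sulfenic acid to an alkyne over five centres, giving the vinyl sulfoxide.

This step passes through one saddle point, and we want its height. But what exactly do we mean by that height? From which starting point do we count it? And how far does the number move when we keep the geometries and change the method?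

Let us fix a convention: what follows is electronic energy at ωB97M-V/def2-TZVP on geometries from B3LYP-D3(BJ)/def2-SVP in the gas phase, with each barrier counted from the separated molecules, wherever nothing else is named. For our saddle point, the calculation gives a 12.7 kcal/mol barrier at ωB97M-V/def2-TZVP//B3LYP-D3(BJ)/def2-SVP in the gas phase, in electronic energy, above the separated molecules.

Now the starting point. The two partners also form a complex, a minimum at the reactant end of the path, and that offers us a second place to begin. The same saddle point then carries an 18.2 kcal/mol barrier at ωB97M-V/def2-TZVP//B3LYP-D3(BJ)/def2-SVP in the gas phase, in electronic energy, above the complex of the two partners. How far apart do the two zeros lie at the level of the geometries? Counted from the complex of the two partners the barrier in electronic energy at B3LYP-D3(BJ)/def2-SVP in the gas phase is 8.7 kcal/mol higher than counted from the separated molecules. The depth of the complex is no sharp number here: in a double-zeta basis close partners borrow each other's basis functions, and that lowers both the complex and the transition state by a few kcal/mol against the separated molecules.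

Next we turn to the method, with the structures held as they are. What does each level give? On the geometries optimised at B3LYP-D3(BJ)/def2-SVP, the saddle point's and those of the minima on both sides, the barrier in electronic energy above the separated molecules in the gas phase comes to 7.1 kcal/mol at B3LYP-D3(BJ)/def2-SVP, 12.8 kcal/mol at B3LYP/6-31G(d), 15.3 kcal/mol at ωB97X-D/6-311+G(d,p), 11.7 kcal/mol at ωB97X-D/def2-SVP and 12.7 kcal/mol at ωB97M-V/def2-TZVP. We can also take each shift against the level of the geometries, one at a time. Going from B3LYP-D3(BJ)/def2-SVP to B3LYP/6-31G(d)//B3LYP-D3(BJ)/def2-SVP, in electronic energy in the gas phase, raises the barrier, counted from the separated molecules, by 5.7 kcal/mol. Staying with the same reference, going from B3LYP-D3(BJ)/def2-SVP to ωB97X-D/def2-SVP//B3LYP-D3(BJ)/def2-SVP, in electronic energy in the gas phase, raises the barrier, counted from the separated molecules, by 4.6 kcal/mol. For the last of these comparisons, going from B3LYP-D3(BJ)/def2-SVP to ωB97X-D/6-311+G(d,p)//B3LYP-D3(BJ)/def2-SVP, in electronic energy in the gas phase, raises the barrier, counted from the separated molecules, by 8.2 kcal/mol.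

Where does the step lead? The path ends with a reaction energy of -29.1 kcal/mol at ωB97M-V/def2-TZVP//B3LYP-D3(BJ)/def2-SVP in the gas phase, in electronic energy, between the minima at the two ends of the path. The geometry's own level has a reaction energy of -20.7 kcal/mol at B3LYP-D3(BJ)/def2-SVP in the gas phase, in electronic energy, between the minima at the two ends of the path.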